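Start with what surrounds the reacting atoms in this drawing: `COCCC[C:8](C)([CH3:5])[S@:9](C)=[O:4]>>COCCC[C:8](C)=[CH2:5].C[S:9][OH:4]`. As drawn, from left to right, this step is a sulfoxide syn elimination. What do you have on the left? One molecule, `COCCC[C:8](C)([CH3:5])[S@:9](C)=[O:4]`, whose sulfur S9 carries a methyl group and the oxygen O4 and is drawn as a stereocentre. What is S9 attached to on its carbon side? C8 is a tertiary carbon: besides S9 it bears two methyl groups and a three-carbon chain that ends in a methoxy group. The labels mark C5 as the methyl group that reacts, and H5 is the name used here for the hydrogen on it that is transferred. What do you have on the right? Two molecules. One is `[CH2:5]=[C:8](C)CCCOC`, an alkene with its methylene end at C5. The other is `C[S:9][OH:4]`, methanesulfenic acid, in which O4 sits between S9 and H5. Which bonds are gone? H5-C5 breaks and C8-S9 breaks. Which are new? H5-O4 forms, and C5-C8 rises to a double bond. And the sulfur-oxygen bond? It is drawn double on the left and single on the right. S9 bears no stereo mark on the right.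

The two reaction energies told here are taken between the separate, relaxed molecules of the two sides, as the product side's energy less the reactant side's; everything here is at B3LYP-D3(BJ)/def2-SVP in the gas phase, the geometries and harmonic frequencies too; throughout this class one molecule becomes two; each species counts as an ideal gas at 1 atm, 298.15 K; what is called the entropy term is minus the temperature times the change of entropy: plus where entropy is lost, minus where it is gained. For this step the calculation gives a reaction energy of 14.7 kcal/mol in electronic energy and of -3.5 kcal/mol in free energy: its correction is -18.2 kcal/mol. -15.9 kcal/mol is the entropy term by itself: splitting one molecule into two trades vibration for translation and rotation; the remaining -2.3 kcal/mol of the correction comes from zero-point energy and thermal enthalpy. Class aside, over 8,900 computed steps in which one molecule becomes two, none larger than 27 non-hydrogen atoms, the middle one of the corrections is -15.2 kcal/mol; four in five stay between -17.1 kcal/mol and -13.4 kcal/mol; where no class is known, the rule by the count of molecules serves: take 15.2 kcal/mol off the electronic reaction energy and keep a margin of 1.9 kcal/mol. That margin comes from the steps counted, most of which lose a small molecule, and does not hold for every class: many steps that split a molecule take off about 18 kcal/mol. The 127 steps counted for this class have their median correction at -15.7 kcal/mol, and four in five of the corrections lie between -17.3 kcal/mol and -14.5 kcal/mol; this step's own correction lies under that range. With the class known, take 15.7 kcal/mol off a further step's electronic reaction energy to get the one in free energy, with a margin of 1.6 kcal/mol (how far that range reaches from its median: at least four in five of the counted steps stay within that margin); the two margins come from how far the corrections scatter; the error of the level itself is in neither. On this step the rule by the count of molecules gives -0.5 kcal/mol against -3.5 kcal/mol computed: 3.0 kcal/mol apart, outside the count's margin of 1.9 kcal/mol. With the class known, 14.7 kcal/mol less 15.7 kcal/mol comes to -1.0 kcal/mol, which leaves 2.5 kcal/mol to the computed -3.5 kcal/mol, outside the class's margin of 1.6 kcal/mol; here the class's rule comes nearer.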